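Which bonds change in the step `C[C:2]#[N+:5][S-:8].C[C:7](C)=[CH:6]OC(F)(F)F>>C[C:2]1=[N:5][S:8][C@H:6](OC(F)(F)F)[C:7]1(C)C`, and what barrier does the calculation give for it?

The step drawn here, read from left to right, is a 1,3-dipolar cycloaddition of a nitrile sulfide to an alkene.

Two bonds have to be made, C2-C7 and S8-C6, and no bond has to be broken outright. Two further bonds keep their atoms and lose order: C2-N5, triple as drawn, becomes a double bond, and C7-C6 drops to a single bond.

The nitrile sulfide is a chain of three atoms, C2, N5 and S8, with a methyl group on C2. As drawn, N5 carries a formal positive charge and S8 a formal negative charge, and S8 has N5 as its sole neighbour. The alkene has its double bond between C6 and C7. C7 carries two methyl groups and no hydrogen. C6 carries one hydrogen and a trifluoromethoxy group, attached through its oxygen.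

The two ends of the chain, C2 and S8, are the atoms that take up the alkene. C2 bonds to C7, the carbon with the two methyl groups, and S8 bonds to C6, the carbon with the oxygen. N5, the middle atom of the chain, gains no new partner.

The product is a neutral five-membered ring, closed by the two new bonds, with the formal charges gone. The C2-N5 double bond lies in this ring, and C2 still bears its methyl group. C7 is now a quaternary carbon, and C6 is a stereocentre bearing hydrogen, the trifluoromethoxy group and S8.

Barriers from the separated molecules, in electronic energy, in the gas phase, on geometries optimised at B3LYP-D3(BJ)/def2-SVP. The barrier of this step: 16.3 kcal/mol at M06-2X/def2-TZVP; 14.9 kcal/mol at ωB97M-V/def2-TZVP; the move, -1.4 kcal/mol. Its class, 453 steps computed alike, has a median of -1.4 kcal/mol for that change, with eight of ten from -2.0 kcal/mol to -0.9 kcal/mol: this step lies inside that span. What to allow for on a next step of this class computed alike: 0.6 kcal/mol around the barrier at M06-2X/def2-TZVP with the class's median added, as in eight of ten or more of these steps. Tried on this step: 14.9 kcal/mol expected, 14.9 kcal/mol found at ωB97M-V/def2-TZVP: off by 0.0 kcal/mol, inside the allowance.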